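How close do the two reacting carbons sit at the transition state, and how high is the barrier?

The reaction as drawn: `C1[CH:5]CN(C1=O)c1ccc(cc1)OCc1c(cc(cc1)Cl)Cl.C(OC)(=O)[CH:8]=[CH2:2]>>C([CH:8][CH2:2][C@H:5]1CC(N(C1)c1ccc(OCc2ccc(cc2Cl)Cl)cc1)=O)(=O)OC`

The change drawn is an attack of a carbon radical on an alkene bearing an acceptor group.

Reading the substrate: C5 is the radical carbon, and it bears one hydrogen. It belongs to a five-membered ring that also holds the nitrogen and a carbonyl carbon. Both ring neighbours of C5 are methylene carbons: one is bonded to the carbonyl carbon, the other to the nitrogen. The nitrogen carries a benzene ring, and that ring bears a benzyloxy group with two chlorines. In the methyl acrylate, C2 is the terminal methylene carbon and C8 bears the ester group.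

One bond forms, C5-C2. C2-C8 falls to a single bond, and in the product C8 is the radical carbon, right beside the ester group.

Open questions for the saddle point: how long is C5-C2 there, and how much has C2-C8 stretched?

The calculation yields C5-C2 measuring 2.29 Å at the saddle and a C2-C8 distance of 1.35 Å at the transition state. For comparison, C2-C8 shows C2-C8 at 1.32 Å at the path's reactant end and a C2-C8 distance of 1.49 Å at the path's end. The new bond C5-C2 comes to a C5-C2 distance of 1.55 Å at the product end.

Now the energy: how high is the climb, and where does the step finish? For what comes next, gas-phase free energy (1 atm, 298 K, low modes treated after Grimme) is meant, counted from the complex of the two partners. The origin of both energies and geometries is OrbMol v2 (a neural network potential).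

The addition has a barrier of 9.2 kcal/mol. The step as a whole carries a -19.0 kcal/mol reaction energy, between the path's two minima. The start is one located arrangement of the partners, in one conformer, which need not be the lowest. The potential approximates ωB97M-V in def2-TZVPD.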